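I start with the drawing: `Br[C:1](COC/[CH:6]=[CH:9]/[CH:8]=[CH2:2])=[CH2:3]>>Br[C@:1]12COC[C@@H:6]1[CH:9]=[CH:8][CH2:2][CH2:3]2`. C1 carries a bromine atom, and it is doubly bonded to C3, a bare methylene end. C1 also carries a methylene group that leads through the ether oxygen to a second methylene group on C6. C6 carries one hydrogen and is doubly bonded to C9. C9 is joined to C8, and C8 is doubly bonded to C2, another bare methylene end. I read the changes off the two sides. C2-C3 forms. C6-C1 forms. C8-C9 rises to a double bond. C2-C8 drops to a single bond. C9-C6 drops to a single bond. C3-C1 drops to a single bond. The drawn product holds a five-membered ring with the oxygen in it, fused to a six-membered carbon ring.

As drawn, from left to right, this step is an intramolecular Diels-Alder reaction.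

The bond orders are of Wiberg's kind, in the IAO basis and the charges are IAO charges.

This path has a trans ring fusion at the saddle point.

Now the forecaster's line from these structures. The forecaster judged the bromine-bearing alkene essentially unactivated. It expected no strong donor-acceptor pairing to lower the barrier. It reasoned that the short tether would have to reach across to bring C1 over C6. The forecaster assumed that the trans fusion would cost something against a relaxed cis one. It guessed a figure for the barrier from these points. The forecaster reasoned that C2 and C3 should meet freely as two unsubstituted ends. It thought C6-C1 would be held back, since that bond joins two substituted carbons. It also thought bromine would stabilise any radical or charge character at C1. The forecaster expected C2-C3 to change before C6-C1. It pictured a single concerted transition state with no intermediate. It expected that transition state to be central.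

I commit to the path now. What follows is electronic energy at B3LYP-D3(BJ)/def2-SVP in the gas phase, with each barrier counted from the minimum at the reactant end of the path, wherever nothing else is named. The atoms to watch are C2, C3, C6 and C1. The point at 4% of the stretch of the path in which the bonds change has an electronic energy at B3LYP-D3(BJ)/def2-SVP in the gas phase of 8.5 kcal/mol above the minimum at the reactant end of the path, with 2.75 Å for C2-C3 (bond order 0.06), 2.64 Å for C6-C1 (0.05).

Where does the transition state lie? 46% of the stretch of the path in which the bonds change lies before the transition state. The blind forecast that the transition state would be central does not hold: judged by how far the bond changes have come at the transition state, 35% on average (under 40% early, over 60% late), the transition state is early; the per cent of the stretch says where it lies on the way, which is another measure.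

How high is the climb? The calculation gives a 22.0 kcal/mol barrier at ωB97M-V/def2-TZVP//B3LYP-D3(BJ)/def2-SVP in the gas phase, in electronic energy, above the minimum at the reactant end of the path. The path's own profile has a 17.8 kcal/mol barrier at B3LYP-D3(BJ)/def2-SVP in the gas phase, in electronic energy, above the minimum at the reactant end of the path. The blind forecast of 28.0 kcal/mol for the barrier in electronic energy above the minimum at the reactant end of the path at B3LYP-D3(BJ)/def2-SVP in the gas phase lies 10.2 kcal/mol over the calculated value.

Do C2-C3 and C6-C1 change together or one after the other? C2-C3 has made half of its change by 53% of the stretch of the path in which the bonds change, and C6-C1 has made half of its change by 58% of that stretch. On the sequence, the blind forecast that C2-C3 would change before C6-C1 along the path stays open: the calculation does not settle it. As for the shape of the path, the forecast that the path would run in one stage holds: the path runs in one stage.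

I go on along the path and look at C2-C3 and C6-C1 once more. The point at 96% of the stretch of the path in which the bonds change has an electronic energy at B3LYP-D3(BJ)/def2-SVP in the gas phase of 23.0 kcal/mol below the minimum at the reactant end of the path, with 1.67 Å for C2-C3 (bond order 0.95), 1.69 Å for C6-C1 (0.89).

The path goes on beyond the point at 96% of that stretch: the energy there is still 14.8 kcal/mol above the minimum at the product end of the path. The whole step has a reaction energy of -37.8 kcal/mol at B3LYP-D3(BJ)/def2-SVP in the gas phase, in electronic energy, between the minima at the two ends of the path.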